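From `C[C:9](C(N)[C:2](O)=[O:5])([NH2:4])[CH3:3]>>[H]/[N:4]=[C:9](\C)C(N)[C:2](O)([OH:5])[CH3:3]`, the bonds to be made are C3-C2 and O5-H4, and the bonds to be broken are C9-C3 and N4-H4. The steps classed with this one are steps that start from one molecule, taken from a public data set and computed anew; they share one pattern of bonds with it: a carbon-carbon bond forms, a hydrogen-oxygen bond forms, a carbon-carbon bond breaks, a hydrogen-nitrogen bond breaks, a carbon-nitrogen single bond becomes a double bond and a carbon-oxygen double bond becomes a single bond. In the steps of one class the same bonds change and the same ones share an atom; the members have at most 10 non-hydrogen atoms. The reactant `C[C:9]([CH3:3])([NH2:4])C(N)[C:2](=[O:5])O` is an amino acid with a second amino group. Its carboxylic acid carbon C2 carries the doubly bonded O5 and a hydroxyl group, and it is joined to a carbon bearing one amino group and one hydrogen. That carbon is joined in turn to C9, which has three further neighbours: the methyl carbon C3, a second methyl group and the amino nitrogen N4, one of whose hydrogens is H4. The methyl group of C3 passes from C9 to C2, and H4 passes from N4 to O5. At the saddle point the reacting atoms form a ring of six atoms. In the same step, C9-N4 rises to a double bond and C2-O5 drops to a single bond. The product `[H]/[N:4]=[C:9](\C)C(N)[C:2]([CH3:3])(O)[OH:5]` is an imine: N4 bears a single hydrogen, and C9 bears the remaining methyl group. C2 now bears a methyl group and two hydroxyl groups, one of them made of O5 and H4. The geometries come from B3LYP-D3(BJ)/def2-SVP; the barriers, electronic energies in the gas phase, count from the minimum at the reactant end of the path. This step's barrier is 69.4 kcal/mol at B3LYP-D3(BJ)/def2-SVP and 74.2 kcal/mol at ωB97M-V/def2-TZVP: it moves by +4.8 kcal/mol. In its class, 60 steps computed alike, the same change comes to +4.8 kcal/mol in the median and to between +2.3 kcal/mol and +8.0 kcal/mol in eight of ten: this step lies inside that span. For a next step computed alike expect the barrier at ωB97M-V/def2-TZVP within 3.2 kcal/mol of its barrier at B3LYP-D3(BJ)/def2-SVP plus the class's median: eight of ten or more of the counted steps lay inside. This step's own barriers, 69.4 kcal/mol at B3LYP-D3(BJ)/def2-SVP and 74.2 kcal/mol at ωB97M-V/def2-TZVP, differ by 4.8 kcal/mol; adding the median gives 74.2 kcal/mol and leaves 0.0 kcal/mol: within the allowance. The 60 steps counted include this step.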